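Notes to self on the fragmentation `N[CH:6]([NH2:7])[C@H:4](N)[CH:5]=O>>N/[CH:6]=[CH:4]/N.O=[CH:5][NH2:7]`. What the forecaster could see: the drawn structures, the list of bonds that change, the level and the medium. What it could not see: any number from the calculation.

Reading the drawing. The reactant `N[CH:6]([NH2:7])[C@H:4](N)[CH:5]=O` carries an aldehyde carbon C5 on C4, and C4 is joined to C6, which bears two amino groups, one of them N7. The products are `N/[CH:6]=[CH:4]/N` and `[NH2:7][CH:5]=O`. N7-C5 forms, C4-C5 breaks, C6-N7 breaks, and the reacting atoms C4, C5, N7 and C6 make a ring of four atoms at the transition state.

Now the forecast. The forecaster reasoned that a four-membered cyclic rearrangement of this kind should carry a high barrier, since overlap in such a ring was expected to be poor. It thought that two things would soften this. The lone pair on N7 should give the migration the character of a nucleophilic addition to the carbonyl carbon. The amino groups on C4 and C6 were expected to stabilise what develops at those carbons as the bonds go. The forecaster argued that the bond breaking in this step should still be costly, and it expected the amino groups to take something off that cost. On geometry, the forecaster judged that approach to the carbonyl would be the easy part and that loss of the aminal bond would be the hard part. N7-C5 should therefore be more developed than C6-N7 is broken, with C6-N7 expected to be clearly stretched and N7-C5 expected to be the shorter distance of the two. The overall geometry was expected to lie midway between the two ends.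

Now the calculation, geometry to begin with. For the new bond the calculation gives an N7-C5 distance of 1.58 Å at the transition state, on the way to an N7-C5 distance of 1.36 Å at the product end of the path. On that length: the blind forecast of 1.85 Å for N7-C5 at the transition state came out 0.27 Å too long. The aminal bond starts from a C6-N7 distance of 1.45 Å at the reactant end of the path, and the calculation gives a C6-N7 distance of 2.06 Å at the transition state. On that length: the forecast of 2.00 Å for C6-N7 came out 0.06 Å too short, which counts as a hit. The carbon-carbon bond goes from a C4-C5 distance of 1.52 Å at the reactant end of the path to a C4-C5 distance of 1.65 Å at the transition state.

How far has each bond come? A convention is needed here: by bond order is meant the Wiberg bond order in the IAO basis, by charge the IAO charge, at B3LYP-D3(BJ)/def2-SVP. By that count, N7-C5 has made 62% of its change in bond order at the transition state, and C6-N7 has made 62% of its change in bond order. For the third bond, C4-C5 has made 21% of its change in bond order. The calculation also says that on average the three forming and breaking bonds stand at 49% of their change in bond order. On the position of the saddle point: the blind forecast that the transition state would be central holds: this is a central transition state.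

Last, the energy. Convention: the level is ωB97M-V/def2-TZVP//B3LYP-D3(BJ)/def2-SVP in the gas phase and the energies are given in electronic energy, unless something else is named; a barrier is counted from the minimum at the reactant end of the path. The calculation gives a reaction energy of 4.2 kcal/mol in electronic energy between the minima at the two ends of the path at ωB97M-V/def2-TZVP//B3LYP-D3(BJ)/def2-SVP in the gas phase. For the climb, two other functionals give a barrier of 45.4 kcal/mol in electronic energy above the minimum at the reactant end of the path at B3LYP-D3(BJ)/def2-SVP in the gas phase and a barrier of 49.9 kcal/mol in electronic energy above the minimum at the reactant end of the path at M06-2X/def2-TZVP//B3LYP-D3(BJ)/def2-SVP in the gas phase. The reference value from the calculation is a barrier of 49.2 kcal/mol in electronic energy above the minimum at the reactant end of the path at ωB97M-V/def2-TZVP//B3LYP-D3(BJ)/def2-SVP in the gas phase. On the barrier: the blind forecast of 47.0 kcal/mol for the barrier in electronic energy above the minimum at the reactant end of the path at ωB97M-V/def2-TZVP//B3LYP-D3(BJ)/def2-SVP in the gas phase came out 2.2 kcal/mol too low.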